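`C1c2c(c(C(C)=O)c(c(c2O)[CH:3]=[O:7])O)OC(C)(C)C1.[C:4]([OH:8])(=O)[C@H]1[N:10](CCC1)[C:11]1CCOC[CH:9]=1`

In the substrate, the aldehyde carbon C3 stands on a benzene ring, and both ring positions next to it carry a hydroxyl group. In the pyranone proline enamine, C9 is doubly bonded to C11 within a six-membered ring that holds one oxygen atom. C11 bears N10, a member of the five-membered proline ring, and the ring carbon next to N10 carries the carboxylic acid group, whose O8 bears H8.

The step as drawn is `C1c2c(c(C(C)=O)c(c(c2O)[CH:3]=[O:7])O)OC(C)(C)C1.[C:4]([OH:8])(=O)[C@H]1[N:10](CCC1)[C:11]1CCOC[CH:9]=1>>[O-:8][C:4](=O)[C@@H]1CCC/[N+:10]1=[C:11]1/CCOC[C@H:9]1[C@H:3](c1c(O)c(c2c(c1O)CCC(O2)(C)C)C(C)=O)[OH:7]`. The change drawn is an addition of a proline enamine to an aldehyde.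

Two bonds form, C3-C9 and O7-H8, and one breaks, H8-O8. C11-C9 becomes a single bond, C3-O7 becomes a single bond, and N10-C11 becomes a double bond, so the product carries a positive charge on N10 and a negative charge on O8.

How high is the barrier of this step, and how many numbers can claim that name? Throughout, the scale is gas-phase electronic energy, from the isolated molecules, if nothing else is said. The neural network potential OrbMol v2 provided both energies and geometries. In this convention the step has a 4.5 kcal/mol barrier above the separated molecules, in electronic energy. A single starting conformer stands behind the barrier.

What changes with the kind of energy? In the treatment of low modes after Grimme, each vibration's entropy lies between that of a harmonic oscillator and that of a free rotor, closer to the rotor the softer the vibration, while zero-point energy and enthalpy stay harmonic. Free energy (low modes after Grimme, 1 atm and 298 K) in place of electronic energy lifts the barrier from the separated molecules by 15.3 kcal/mol. The step then has a 19.8 kcal/mol barrier above the isolated molecules, in free energy.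

From where is the barrier counted when the two partners are taken as a pair? The electronic barrier is 16.1 kcal/mol higher from the partners' complex than from the isolated molecules. The calculation places the step at a 20.6 kcal/mol barrier above the partners' complex, in electronic energy. Beside it stands a 20.6 kcal/mol barrier above the two partners' complex, in free energy.

Where does the step lead? This step has a 9.7 kcal/mol reaction energy from the first minimum to the last (the zero here is the complex, not the isolated molecules), in electronic energy. The potential was built to copy ωB97M-V with def2-TZVPD. A correction fitted to DFT on related steps lowered the energy of the saddle point by three tenths of a kcal/mol. Zero-point energy is not part of the electronic energies, and a hydrogen moves in this step. A hydrogen bond that is not drawn joins a hydroxyl hydrogen of the substrate to O7 at all three points.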